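The question: follow the reaction `C=C/[CH:1]=[N+:9](/C)[O-:3].C[C:8](C(F)(F)F)=[CH2:4]>>C=C[C@@H:1]1[N:9](C)[O:3][C@:8](C)(C(F)(F)F)[CH2:4]1` along its path from the reactant end to the product end, and state where its transition state lies and how high its barrier is.

Start with the structures. In `C=C/[CH:1]=[N+:9](/C)[O-:3]`, C1 carries one hydrogen and a vinyl group and is joined by a double bond to N9. N9 bears a methyl group, a positive formal charge and O3, and O3 bears the negative formal charge. In `C[C:8](C(F)(F)F)=[CH2:4]`, C8 carries a methyl group and a trifluoromethyl group and is joined by a double bond to C4, a methylene end. C1 and O3 are the two outer atoms of the unit C1, N9, O3, and C4 and C8 are the two carbons of the alkene.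

As drawn, from left to right, this step is a 1,3-dipolar cycloaddition of a nitrone to an alkene.

Comparing the two sides of the drawing, C1-C4 and O3-C8 are the two new bonds. C1-N9 drops to a single bond, and C4-C8 drops to a single bond. In `C=C[C@@H:1]1[N:9](C)[O:3][C@:8](C)(C(F)(F)F)[CH2:4]1` the atoms C1, N9, O3, C8 and C4 make up a ring of five atoms. The vinyl group stays on C1, the methyl group stays on N9, and C8 holds both its methyl group and its trifluoromethyl group. Neither N9 nor O3 bears a formal charge there. At the transition state the reacting atoms form a ring of five atoms, and the shape is endo, with the methyl group on C8 as the reference.

For the path below, the setting, unless another is named: electronic energy, B3LYP-D3(BJ)/def2-SVP, the gas phase, with a barrier measured from the complex of the two partners. For the bonds, bond orders are Wiberg bond orders in the IAO basis. The path runs in one stage.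

In the calculation, the atoms to watch are C1, C4, O3 and C8: the point at 49% of the stretch of the path in which the bonds change has an electronic energy at B3LYP-D3(BJ)/def2-SVP in the gas phase of 17.2 kcal/mol above the complex of the two partners, with 2.16 Å for C1-C4 (bond order 0.41), 2.07 Å for O3-C8 (0.35).

Where does the transition state lie? The transition state is reached at 51% of the stretch of the path in which the bonds change.

How high is the barrier there? The calculation yields a 17.2 kcal/mol barrier at B3LYP-D3(BJ)/def2-SVP in the gas phase, in electronic energy, above the complex of the two partners, alongside a 19.4 kcal/mol barrier at ωB97M-V/def2-TZVP//B3LYP-D3(BJ)/def2-SVP in the gas phase, in electronic energy, above the complex of the two partners.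

How far have the two forming bonds come at the transition state? Early or late is judged here by the bond orders: on average the two forming bonds have come 41% of their way at the transition state (early under 40%, late over 60%), which makes it central; the place on the way, in per cent of the stretch, is a second measure.

Then C1-C4 and O3-C8 are the bonds to read once more: the point at 74% of the stretch of the path in which the bonds change has an electronic energy at B3LYP-D3(BJ)/def2-SVP in the gas phase of 9.3 kcal/mol above the complex of the two partners, with 1.84 Å for C1-C4 (bond order 0.76), 1.86 Å for O3-C8 (0.63).

From the point at 74% of that stretch the energy has 25.2 kcal/mol yet to fall to the minimum at the product end of the path. The step as a whole has a reaction energy of -15.9 kcal/mol at B3LYP-D3(BJ)/def2-SVP in the gas phase, in electronic energy, between the minima at the two ends of the path.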